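The first thought on seeing the structures goes to the cyano group, on the carbon that loses its bond to oxygen: `N#C[C@@H:9]([O:8][CH:2]=[CH2:3])[CH:7]=[CH2:6]>>N#C/[CH:9]=[CH:7]\[CH2:6][CH2:3][CH:2]=[O:8]`. The step drawn here, read from left to right, is a Claisen-type [3,3]-sigmatropic rearrangement of an allyl vinyl or allyl aryl ether, sulfide or amine. In the reactant, O8 joins C9 to the vinyl carbon C2, and C9 also carries the second vinyl group, C7 and C6. Going round from C2 through C3, C6, C7 and C9 to O8 gives a ring of six atoms. C3-C6 forms and O8-C9 breaks. C2-O8 rises to a double bond and C9-C7 rises to a double bond, while C3-C2 drops to a single bond and C7-C6 drops to a single bond. On the right of the arrow, C2 carries the aldehyde oxygen, and the cyano group remains on C9.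

The forecaster reasoned that the cyano group would stabilise partial negative or radical character on C9. It reasoned that this would lower the barrier and let the carbon-oxygen bond stretch before the carbon-carbon bond tightened. The forecaster argued that conjugation of the developing double bond with the cyano group should add a further push. The forecaster judged that a chair path should have a barrier somewhat below that of the unsubstituted parent.

The path at issue here has a boat transition state. In the forecaster's view, the boat would force eclipsing along the forming and breaking bonds. It argued that C2 and C7 would meet in an unfavourable face-to-face contact. The forecaster concluded that the boat barrier should equal the chair barrier plus a penalty for these costs.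

The forecaster expected a long C3-C6 distance at the saddle point. It reasoned that O8-C9 would be stretched by then. The forecaster argued that a strongly downhill step should pull the transition state toward the reactant side. The forecaster pictured an asynchronous but balanced array, with bond breaking advanced and bond making still loose. The forecaster concluded that the transition state would be central.

The calculation can now be taken item by item, beginning with the geometry. The saddle point is characterised by a single imaginary frequency of 386i cm-1. For the new bond, the product has a C3-C6 distance of 1.54 Å at the product end of the path, and the optimised saddle point has a C3-C6 distance of 2.54 Å at the transition state. The forecast of 2.30 Å for C3-C6 proved 0.24 Å too short. The breaking bond starts from an O8-C9 distance of 1.42 Å at the reactant end of the path and stands at an O8-C9 distance of 1.96 Å at the transition state. The forecast of 2.00 Å for O8-C9 proved 0.04 Å too long, which counts as a hit.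

Next comes the position of the saddle point along the path. By bond order is meant the Wiberg bond order in the IAO basis, by charge the IAO charge, at B3LYP-D3(BJ)/def2-SVP. The two bonds named in the drawing as forming and breaking have a C3-C6 bond order of 0.24 at the transition state and an O8-C9 bond order of 0.39. Among the bonds that shift between single and double in the drawing, the saddle point has a C2-O8 bond order of 1.39 and a C9-C7 bond order of 1.32. Beside these stand a C3-C2 bond order of 1.55 and a C7-C6 bond order of 1.59. On the scale of each bond's own change, C3-C6 stands at 24% of its change in bond order, and O8-C9 stands at 59% of its change in bond order. On average the two forming and breaking bonds stand at 42% of their change in bond order. The blind forecast that the transition state would be central holds: the transition state is central.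

Energies remain. The setting, unless another is named: electronic energy, B3LYP-D3(BJ)/def2-TZVP//B3LYP-D3(BJ)/def2-SVP, the gas phase, with a barrier measured from the reactant at its lowest located minimum. Between the two ends of the step lies a reaction energy of -26.0 kcal/mol in electronic energy between the reactant and the product, each at its lowest located minimum at B3LYP-D3(BJ)/def2-TZVP//B3LYP-D3(BJ)/def2-SVP in the gas phase. Two continuum media were also applied to the step. Going from the gas phase to a conductor-like polarizable continuum model of acetonitrile at B3LYP-D3(BJ)/def2-SVP, in electronic energy, lowers the barrier, counted from the reactant at its lowest located minimum, by 1.5 kcal/mol. Going from the gas phase to a conductor-like polarizable continuum model of toluene at B3LYP-D3(BJ)/def2-SVP, in electronic energy, moves the barrier, counted from the reactant at its lowest located minimum, by 0.8 kcal/mol: the two values count as about the same. On the height of the barrier itself, one set of structures, the saddle point and the minima on both sides as optimised at B3LYP-D3(BJ)/def2-SVP, gives a barrier in electronic energy above the reactant at its lowest located minimum in the gas phase of 26.3 kcal/mol at B3LYP-D3(BJ)/def2-SVP, 35.7 kcal/mol at M06-2X/def2-TZVP, 29.9 kcal/mol at PBE0-D3(BJ)/def2-SVP, 34.3 kcal/mol at ωB97X-D/def2-SVP and 25.4 kcal/mol at B3LYP-D3(BJ)/def2-TZVP. The blind forecast of 30.0 kcal/mol for the barrier in electronic energy above the reactant at its lowest located minimum at B3LYP-D3(BJ)/def2-TZVP//B3LYP-D3(BJ)/def2-SVP in the gas phase proved 4.6 kcal/mol too high.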